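Which bonds have to be made and broken in `COc1ccc([N:2]2[CH2:7][CH2:4][C:6]2=O)cc1>>COc1ccc([N:2]=[C:6]=O)cc1.[CH2:7]=[CH2:4]`? The step drawn here, read from left to right, is a [2+2] cycloreversion of a beta-lactam to an alkene and an isocyanate. The two that break are C4-C6 and C7-N2. What does the reactant, `COc1ccc([N:2]2[CH2:7][CH2:4][C:6]2=O)cc1`, hold at those atoms? Its ring has four atoms: N2, C7, C4 and C6. N2 is the ring nitrogen, and outside the ring it carries a para-methoxyphenyl group, a benzene ring with a methoxy group across from the nitrogen. C6 is the carbonyl carbon of the lactam, with a double bond to an oxygen outside the ring and single bonds to N2 and C4. C7 and C4 are methylene carbons with two hydrogens each, C7 bound to N2 and C4 bound to C6. What is new on the product side? The ring is gone and there are two molecules. In ethene, `[CH2:7]=[CH2:4]`, C4-C7 rises to a double bond. In the isocyanate, `COc1ccc([N:2]=[C:6]=O)cc1`, N2-C6 rises to a double bond, and C6 now bears two double bonds, one to N2 and one to oxygen. On geometries from B3LYP-D3(BJ)/def2-SVP throughout: electronic energies in the gas phase, with barriers from the reactant at its lowest located minimum. Between B3LYP-D3(BJ)/def2-SVP and B3LYP-D3(BJ)/def2-TZVP this step's barrier moves by -4.6 kcal/mol: from 56.4 kcal/mol to 51.8 kcal/mol. Its class, 43 steps computed alike, has a median of -4.8 kcal/mol for that change, with eight of ten from -5.3 kcal/mol to -4.2 kcal/mol: this step lies inside that span. Take the barrier at B3LYP-D3(BJ)/def2-SVP of a next step computed alike and add the median of its class; the barrier at B3LYP-D3(BJ)/def2-TZVP should lie within 0.6 kcal/mol of that: the sum lay that near in eight of ten or more of the steps counted. This step's own barriers, 56.4 kcal/mol at B3LYP-D3(BJ)/def2-SVP and 51.8 kcal/mol at B3LYP-D3(BJ)/def2-TZVP, differ by 4.6 kcal/mol; the sum with the median, 51.6 kcal/mol, is 0.2 kcal/mol off, within the allowance. The 43 steps counted include this step.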